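Start with the drawing, and keep your eye on the groups at the named atoms: `C[C:9](C(O)[C:4](N)=[O:8])([OH:1])[CH3:7]>>C[C:9](C(O)[C:4](N)([OH:8])[CH3:7])=[O:1]`. This step is classed by the bonds that change in it: a carbon-carbon bond forms, a hydrogen-oxygen bond forms, a carbon-carbon bond breaks, a hydrogen-oxygen bond breaks, a carbon-oxygen single bond becomes a double bond and a carbon-oxygen double bond becomes a single bond; the other members are steps that start from one molecule, taken from two public data sets and computed anew, that share this pattern. In the steps of one class the same bonds change and the same ones share an atom; the members have at most 10 non-hydrogen atoms.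

What do you see at C9? It is a tertiary alcohol carbon: it carries the hydroxyl group O1-H1, the methyl group C7, another methyl group, and a neighbouring carbon that bears a hydroxyl group of its own. And at C4? That same neighbouring carbon links C9 to C4, the carbon of a primary amide group, which holds the amide nitrogen and a double bond to O8.

Which bonds must change? C7-C9 breaks and C7-C4 forms, and the methyl group C7 passes from C9 to C4. O1-H1 breaks and O8-H1 forms, and H1 passes from O1 to O8. C9-O1 rises to a double bond, and C4-O8 drops to a single bond. At the saddle point the reacting atoms C7, C4, O8, H1, O1 and C9 form a ring of six atoms. What is new in the product? C9 is now a ketone carbon with O1 as its carbonyl oxygen, and C4 now bears the amide nitrogen, the hydroxyl group O8-H1 and the methyl group C7.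

Both barriers are electronic energies in the gas phase, counted from the minimum at the reactant end of the path, on geometries from B3LYP-D3(BJ)/def2-SVP. At M06-2X/def2-TZVP this step's barrier is 78.0 kcal/mol, at ωB97M-V/def2-TZVP 77.6 kcal/mol: a move by -0.4 kcal/mol. Its class, 178 steps computed alike, has a median of +0.4 kcal/mol for that change, with eight of ten from -0.5 kcal/mol to +2.2 kcal/mol: this step lies inside that span. In the median the class hardly moves, by +0.4 kcal/mol: what matters is the allowance; what carries over to a next step computed alike is the barrier at M06-2X/def2-TZVP plus the class's median, with an allowance of 1.8 kcal/mol, as an estimate of the barrier at ωB97M-V/def2-TZVP: it held in eight of ten or more of these steps. Left as it stands, this step's 78.0 kcal/mol at M06-2X/def2-TZVP lies 0.4 kcal/mol from its barrier at ωB97M-V/def2-TZVP; once the median is added the distance is 0.8 kcal/mol (the sum: 78.4 kcal/mol): within the allowance; for this one step adding the median widens the miss. The 178 steps counted include this step.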